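Bonds to account for in `CC(=O)N[CH2:5][CH2:2][Se@@:7](C)=[O:3]>>CC(=O)N[CH:5]=[CH2:2].C[Se:7][OH:3]`: H5-O3 forms, H5-C5 breaks, C2-Se7 breaks. The step drawn here, read from left to right, is a selenoxide syn elimination. The reactant, `CC(=O)N[CH2:5][CH2:2][Se@@:7](C)=[O:3]`, is an open chain: the acetamide nitrogen is bonded to C5, C5 is joined to C2, and C2 is joined to Se7. C5 and C2 are both methylene carbons, and H5 is one of the two hydrogens on C5. Se7 bears a methyl group and O3, which is drawn doubly bonded to selenium, and the drawing specifies the configuration at Se7. H5 passes from C5 to O3. Se7-O3 drops to a single bond, and C5-C2 rises to a double bond, giving `[CH2:2]=[CH:5]NC(C)=O`, an acetamide whose nitrogen carries a vinyl group. The selenium product is `C[Se:7][OH:3]`, with Se7 bonded to the methyl carbon and to O3, and O3 bearing the former H5. Each barrier stands above the reactant at its lowest located minimum; all barriers rest on electronic energies from B3LYP-D3(BJ)/def2-SVP; no structure was relaxed in a solvent model: each such model acts on the gas-phase geometries as they are. In the gas phase this step's barrier is 22.0 kcal/mol; in a conductor-like polarizable continuum model of toluene it is 22.8 kcal/mol, and the shift is +0.8 kcal/mol. Taking the 134 counted steps of the class together, a median shift of +1.1 kcal/mol is found, and a span of +0.4 kcal/mol to +1.5 kcal/mol for eight of ten; this step belongs to those counted and lies within that span. When a further step of the class is taken up, the estimate of the barrier in the conductor-like model of toluene is the value in the gas phase plus 1.1 kcal/mol; the margin on that is 0.7 kcal/mol (so far does the span reach from its median); that margin is on the change of medium alone; more than half of the median shift is margin here (0.7 kcal/mol of 1.1 kcal/mol): the direction carries to a further step, the size much less so. Taking this step as the case, 22.0 kcal/mol plus 1.1 kcal/mol is 23.1 kcal/mol, beside 22.8 kcal/mol computed in the conductor-like model of toluene; the gap, 0.3 kcal/mol, lies inside the margin; had nothing been added, 0.8 kcal/mol would lie between the two. B3LYP-D3(BJ)/def2-SVP puts this step's gas-phase barrier too low: on the same geometries ωB97M-V/def2-TZVP gives 30.0 kcal/mol.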